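The ring in which the bonds change has six atoms at the saddle point of this step: `CO[c:1]1o[cH:2][cH:3][cH:6]1.COC(OC)[CH:4]=[O:9]>>COC(OC)[C@H:4]1[C@@:1]2(OC)O[C@H:2]([CH:3]=[CH:6]2)[O:9]1`. I walk round that ring: C1, C6, C3, C2, O9, C4, and back to C1.

As drawn, from left to right, this step is a hetero-Diels-Alder reaction of a diene with a heterodienophile.

Now I read the two partners. In `CO[c:1]1[cH:6][cH:3][cH:2]o1` the five-membered ring carries a methoxy group on C1, and the ring oxygen sits between C1 and C2. In `COC([CH:4]=[O:9])OC` the aldehyde carbon C4 bears the dimethoxymethyl group and is double-bonded to O9. I pair the ends. C1-C4 forms. C2-O9 forms. That settles the rest of the drawing. C4-O9 drops to a single bond. C1-C6 and C3-C2 drop to single bonds. C6-C3 rises to a double bond. I check this against `COC(OC)[C@@H:4]1[O:9][C@H:2]2[CH:3]=[CH:6][C@:1]1(OC)O2`: the ring oxygen still joins C1 and C2, and C3 and C6 share the one double bond. This saddle point is exo.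

The structures are done, and the energies are open. How high is the barrier? What does each level of theory give for it? What reaction energy does each level give? How far does each barrier stand from the one at the level of the geometry?

The saddle point and the minima on both sides were optimised at B3LYP-D3(BJ)/def2-SVP. Every other level is a single point on those geometries. Here the level is B3LYP-D3(BJ)/def2-SVP in the gas phase, energies are told in electronic energy and a barrier is measured from the separated molecules, save where something else is named. I start with the optimised structures themselves, and the step carries a barrier that comes to 19.4 kcal/mol in electronic energy above the separated molecules at B3LYP-D3(BJ)/def2-SVP in the gas phase. My second entry is a barrier that comes to 27.9 kcal/mol in electronic energy above the separated molecules at B3LYP/def2-SVP//B3LYP-D3(BJ)/def2-SVP in the gas phase. Another functional and another basis set come next, with a barrier that comes to 19.7 kcal/mol in electronic energy above the separated molecules at PBE0-D3(BJ)/def2-TZVP//B3LYP-D3(BJ)/def2-SVP in the gas phase. The last entry in my list is a barrier that comes to 23.6 kcal/mol in electronic energy above the separated molecules at ωB97X-D/6-311+G(d,p)//B3LYP-D3(BJ)/def2-SVP in the gas phase.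

Now the two ends of the step, in the same order. I begin with a 0.5 kcal/mol reaction energy in electronic energy between the separate, relaxed molecules of the two sides at B3LYP-D3(BJ)/def2-SVP in the gas phase. Then I note a 7.7 kcal/mol reaction energy in electronic energy between the separate, relaxed molecules of the two sides at B3LYP/def2-SVP//B3LYP-D3(BJ)/def2-SVP in the gas phase. The third entry is a -3.0 kcal/mol reaction energy in electronic energy between the separate, relaxed molecules of the two sides at PBE0-D3(BJ)/def2-TZVP//B3LYP-D3(BJ)/def2-SVP in the gas phase. I close this list with a 0.0 kcal/mol reaction energy in electronic energy between the separate, relaxed molecules of the two sides at ωB97X-D/6-311+G(d,p)//B3LYP-D3(BJ)/def2-SVP in the gas phase.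

I return to the barriers and set each level beside the level of the geometry. I take the first pair: going from B3LYP-D3(BJ)/def2-SVP to B3LYP/def2-SVP//B3LYP-D3(BJ)/def2-SVP, in electronic energy in the gas phase, raises the barrier, counted from the separated molecules, by 8.5 kcal/mol. I take the second pair: going from B3LYP-D3(BJ)/def2-SVP to PBE0-D3(BJ)/def2-TZVP//B3LYP-D3(BJ)/def2-SVP, in electronic energy in the gas phase, moves the barrier, counted from the separated molecules, by 0.3 kcal/mol: the two values count as about the same. I take the third pair: going from B3LYP-D3(BJ)/def2-SVP to ωB97X-D/6-311+G(d,p)//B3LYP-D3(BJ)/def2-SVP, in electronic energy in the gas phase, raises the barrier, counted from the separated molecules, by 4.2 kcal/mol.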